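`CC[CH:7]=[C:9]=O.FC=[C:3]=[O:8]`

C7-C3 forms, C9-O8 forms, C7-C9 drops to a single bond and C3-O8 drops to a single bond, and that is the full list of changes in `CC[CH:7]=[C:9]=O.FC=[C:3]=[O:8]>>CC[C@H:7]1[C:9](=O)[O:8]/[C:3]1=C\F`. Four labelled atoms take part, two from each molecule.

One molecule is ethylketene, `CC[CH:7]=[C:9]=O`. Its chain runs from the ethyl group to C7, on to C9, and ends at the oxygen on C9. C7 is the end carbon of the ketene unit and carries the ethyl group and one hydrogen. C9 is the central carbon of that unit, double-bonded to C7 on one side and to its oxygen on the other, and it has no further group.

The other molecule is fluoroketene, `FC=[C:3]=[O:8]`. Here C3 is the central carbon and O8 is the oxygen on it. The end carbon of this unit has no label and carries the fluorine and one hydrogen. The ethyl group therefore stands directly on a reacting atom, C7, while the fluorine stands one carbon away from a reacting atom, C3.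

The product is `CC[C@H:7]1[C:9](=O)[O:8]/[C:3]1=C\F`. It contains a four-membered ring. Going round that ring gives C7, C9, O8, C3 and back to C7. The ethyl group stays on C7, which keeps its hydrogen and is a stereocentre as drawn. C9 keeps its own oxygen as a carbonyl group outside the ring. O8 is the ring oxygen, bonded to C9 on one side and C3 on the other. C3 carries an exocyclic double bond to the unlabelled carbon, and that carbon still holds the fluorine and its hydrogen.

As drawn, this reaction is a [2+2] cycloaddition of two ketenes to a 4-alkylidene beta-lactone (the diketene type); a card of that class is counted over 47 such reactions that we have computed ourselves, each with a path that joins its two ends; all of them pair two ketenes with at most one group each, and have a halogen as their varied group. The level is ωB97M-V/def2-TZVP//B3LYP-D3(BJ)/def2-SVP in the gas phase, the energies are electronic, and a barrier counts from the separated molecules. On the card the middle eight tenths of the barriers run from 9.3 kcal/mol to 18.6 kcal/mol, around a median of 13.7 kcal/mol. The card's test on itself: each member is left out in turn and given the median of the others; the mean absolute error is 2.9 kcal/mol, and 40% of the estimates lie within two kcal/mol. For this reaction the estimate, the median of the other members, is 13.8 kcal/mol. The calculation gives a barrier of 8.2 kcal/mol. That lies under the lower end of the span of the card's middle eight tenths. The estimate missed by 5.6 kcal/mol, too high; that is larger than the card's mean error of 2.9 kcal/mol. At the saddle point, for C7-C3 eight of ten of the card's reactions have 1.64 Å to 1.92 Å, the card estimates 1.79 Å, and the calculation gives 1.64 Å; for C9-O8 eight of ten of the card's reactions have 2.35 Å to 2.60 Å, the card estimates 2.44 Å, and the calculation gives 2.48 Å. Judged by how far the bond changes have come, the transition state is central.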